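I start with what is drawn. The reactant is `Clc1cccc([C@H:2]([CH:1]=[CH2:4])[O:3][C:8]#[N:6])c1`. C2 carries four things: a hydrogen, the chlorophenyl ring, the vinyl group made of C1 and C4, and the oxygen O3. O3 is bound to C8, and C8 is triply bound to N6. That is a cyanate group hanging on a carbon that sits next to both an aryl ring and an alkene.

The product is `Clc1cccc(/[CH:2]=[CH:1]\[CH2:4][N:6]=[C:8]=[O:3])c1`. Now N6 sits on C4, and the oxygen is the outer end of an isocyanate group. I list the changes. N6-C4 forms. O3-C2 breaks. C2-C1 rises to a double bond. C1-C4 drops to a single bond. C8-N6 drops from a triple to a double bond. O3-C8 rises to a double bond. The reacting atoms are C2, C1, C4, N6, C8 and O3, and at the transition state they form a ring of six atoms.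

What would one expect before any number? The forecaster reasoned that C2 is benzylic and allylic, so that a loosening carbon-oxygen bond there should be stabilised by the ring and the vinyl group. It therefore expected the cleavage at O3-C2 to run ahead of the bond formation at N6-C4. The forecaster judged the change from cyanate to isocyanate to be strongly downhill, so the transition state should look like the reactant. It expected a single transition state with no intermediate between the two ends. For the height, the forecaster thought that the benzylic help and the driving force should act against the cost of the aryl ring's placement in the cyclic array, and it committed to one value for the barrier.

Now I walk the path. I need conventions before anything else. For the energies: what follows is electronic energy at B3LYP-D3(BJ)/def2-SVP in the gas phase wherever nothing else is named, with each barrier counted from the minimum at the reactant end of the path. For the bonds: the bond orders are of Wiberg's kind, in the IAO basis and the charges are IAO charges.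

I look at the two bonds to the cyanate group on the way up, O3-C2 on one side and N6-C4 on the other. In the calculation, at 25% of the stretch of the path in which the bonds change the electronic energy at B3LYP-D3(BJ)/def2-SVP in the gas phase is 10.4 kcal/mol above the minimum at the reactant end of the path, with N6-C4 at 2.67 Å (bond order 0.09), O3-C2 at 1.92 Å (0.44).

Where is the top? The computed path has a 10.8 kcal/mol barrier in electronic energy above the minimum at the reactant end of the path at B3LYP-D3(BJ)/def2-SVP in the gas phase. On the same geometries the second method gives a 16.6 kcal/mol barrier in electronic energy above the minimum at the reactant end of the path at ωB97M-V/def2-TZVP//B3LYP-D3(BJ)/def2-SVP in the gas phase. Set against the number committed to, the blind forecast of 22.0 kcal/mol for the barrier in electronic energy above the minimum at the reactant end of the path at B3LYP-D3(BJ)/def2-SVP in the gas phase came out 11.2 kcal/mol too high.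

Next question: where does that top lie among the bond changes? The blind forecast that the transition state would be early holds: judged by how far the bond changes have come, the transition state is early.

Which of the two bonds moves when? On the sequence: the forecast that O3-C2 would change before N6-C4 along the path holds: along the path O3-C2 changes before N6-C4.

Is there any pause on the way? As to the form of the path, the forecast that the path would run in one stage holds: along the path the bonds change in one stage.

I finish at the product end and check the same two contacts once again, the nitrogen on C4 and the oxygen away from C2. There, at 99% of the stretch of the path in which the bonds change the electronic energy at B3LYP-D3(BJ)/def2-SVP in the gas phase is 18.7 kcal/mol below the minimum at the reactant end of the path, with N6-C4 at 1.53 Å (bond order 0.88), O3-C2 at 2.72 Å (0.01).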